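Question: for the rearrangement `C[O:3][C@@H:1](O)[C@@H:8]1C[O:4]1>>C[O:3][C@@H:8]1C[O:4][C@@H:1]1O`, what would one forecast from the structures alone for the barrier, the two forming bonds and the position of the transition state, and what does the calculation give?

On seeing the structures, the forecaster pictured a double migration of oxygen around one carbon-carbon bond. It reasoned that both oxygens would bridge the two carbons at the saddle point in a compact arrangement. The forecaster thought that the carbon bearing the hydroxyl and methoxy groups could tolerate some positive character as its methoxy oxygen departs, and it thought that the hydroxyl lone pair would help there. The forecaster judged that the methoxy oxygen should sit close enough to the epoxide carbon for a reasonable attack. It argued, however, that each oxygen would have to give up one bond while taking on another, and that the partial charges would build on neighbouring carbons with nothing to spread them, though that last point is mistaken for C1, where the hydroxyl lone pair can spread positive charge. With neither solvent nor catalyst to help, the forecaster expected a costly neutral four-centre rearrangement. The forecaster reasoned that one small ring would be exchanged for another, so it expected only a limited change in energy and a central transition state. The forecaster expected the ring-closing bond to be the tighter of the two forming bonds, and it assumed that the bond from the flexible methoxy group would be the more stretched one.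

Now the structures as drawn. The reactant is `C[O:3][C@@H:1](O)[C@@H:8]1C[O:4]1` and the product is `C[O:3][C@@H:8]1C[O:4][C@@H:1]1O`. C1 and C8 are bonded to each other on both sides. C1-O4 forms and C8-O3 forms. C1-O3 breaks and C8-O4 breaks. The reacting atoms C1, O3, C8 and O4 make up a ring of four atoms at the transition state. The three-membered ether ring of the reactant is replaced by a four-membered ether ring in the product, and the methoxy group stands on C8 there.

For the geometry, the calculation gives 2.50 Å for C1-O4 and 1.72 Å for C8-O3 and 1.99 Å for C1-O3 and 2.01 Å for C8-O4 at the transition state. On the two forming bonds: C8-O3 at the transition state, 1.72 Å, is shorter than C1-O4, 2.50 Å. On the two breaking bonds: C1-O3 at the transition state, 1.99 Å, and C8-O4, 2.01 Å, are about the same.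

A word on the quantities that come next: the charges are IAO charges and the bond orders are of Wiberg's kind, in the IAO basis, at B3LYP-D3(BJ)/def2-SVP on the data set's geometries. On the forming bonds: C1-O4 has made 13% of its change in bond order at the transition state, and C8-O3 has made 52% of its change in bond order. On the breaking bonds: C1-O3 has made 68% of its change in bond order, and C8-O4 has made 72% of its change in bond order. Over the whole set, the four forming and breaking bonds have made 52% of their change in bond order on average. The calculation also gives a synchronicity of 0.75 at the transition state. The charges show C1 with a charge of 0.27 e at the transition state and O4 with a charge of -0.63 e.

The energies need their convention: the level is B3LYP-D3/TZVP in the gas phase and the energies are given in electronic energy, unless something else is named; a barrier is counted from the reactant as the data set optimised it on its own. The saddle point and the energies, at B3LYP-D3/TZVP, come from the RGD1 data set, which assigned the saddle point to this reaction with a trained classifier and reports no path followed from it at a DFT level; ours, on the data set's geometries, are the bond orders and charges, at B3LYP-D3(BJ)/def2-SVP. The calculation gives a 66.0 kcal/mol barrier in electronic energy at B3LYP-D3/TZVP in the gas phase (above the reactant as the data set optimised it on its own). Between the two sides it gives a reaction energy of -3.2 kcal/mol in electronic energy at B3LYP-D3/TZVP in the gas phase (between the molecules of the two sides, each as the data set optimised it on its own). For the back reaction it gives a reverse barrier in electronic energy at B3LYP-D3/TZVP in the gas phase (above the product as the data set optimised it on its own) that comes to 69.1 kcal/mol.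

The verdicts, item by item. On the barrier: the blind forecast of 45.0 kcal/mol for the barrier in electronic energy at B3LYP-D3/TZVP in the gas phase (above the reactant as the data set optimised it on its own) was 21.0 kcal/mol too low. On the ring-closing bond: the blind forecast of 2.05 Å for C1-O4 at the transition state was 0.45 Å too short. On the bond to the methoxy oxygen: the forecast of 2.12 Å for C8-O3 was 0.40 Å too long. On the position of the saddle point: the blind forecast that the transition state would be central holds: the transition state is central.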